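The 3,5-difluorophenyl member: `CC[C@@:1]1(c2cc(F)cc(F)c2)[CH2:2][C:6](=O)[O:9]1>>CC[C:1](c1cc(F)cc(F)c1)=[O:9].O=[C:6]=[CH2:2]`

The trifluoromethyl member: `CC[C@@:1]1(C(F)(F)F)[CH2:2][C:6](=O)[O:9]1>>CC[C:1](C(F)(F)F)=[O:9].O=[C:6]=[CH2:2]`

The pair shown is made of two reactions of a single class: from left to right as drawn, a [2+2] cycloreversion of a beta-lactone to a ketene and a carbonyl compound each time.

Same in both: the left-hand side is one molecule, a beta-lactone whose four-membered ring runs C1, C2, C6, O9 and back to C1, with a carbonyl oxygen outside the ring on C6 and an ethyl group on C1. The right-hand side is two molecules: a ketone holding C1 and O9, and ketene holding C2 and C6. Ketene is the identical molecule in the 3,5-difluorophenyl member and the trifluoromethyl member.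

Bonds, for both members: C2-C1 breaks and O9-C6 breaks, and the ring is gone. C2-C6 rises to a double bond, and C1-O9 rises to a double bond. No pair of atoms unbonded on the left is bonded on the right.

The one changed group is the second substituent on C1. In the 3,5-difluorophenyl member it is a phenyl ring carrying two fluorines, joined to C1 through a ring carbon. In the trifluoromethyl member it is a single carbon carrying three fluorines, joined to C1 through that carbon. On the left the group sits directly on C1, a ring atom whose bonds change, and C2 and O9 are the ring atoms bonded to C1. On the right it sits on C1 again, now the carbonyl carbon of the ketone, next to O9. Ketene carries no part of it.

For both members the reaction energy is taken between the separate, relaxed molecules of the two sides, right-hand side less left-hand side; the structures of reactants and products were optimised once, in the gas phase, and both media use them; reaction energies are ranked with their signs, the more negative being the lower, and not ranked at 1.0 kcal/mol or less apart; only the medium changes; the reaction energies stay electronic and at B3LYP-D3(BJ)/def2-SVP.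

The reaction energies in the gas phase are 26.3 kcal/mol (the 3,5-difluorophenyl member) and 33.0 kcal/mol (the trifluoromethyl member); the difference comes to 6.7 kcal/mol, and the lower value belongs to the 3,5-difluorophenyl member.

In a conductor-like polarizable continuum model of acetonitrile the 3,5-difluorophenyl member shows a reaction energy of 26.5 kcal/mol, the trifluoromethyl member one of 33.3 kcal/mol, so that the 3,5-difluorophenyl member lies 6.8 kcal/mol lower.

The difference, the trifluoromethyl member's reaction energy less the 3,5-difluorophenyl member's, is what a formal exchange would cost or give: the trifluoromethyl member's reaction forwards together with the 3,5-difluorophenyl member's backwards.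

Between the gas phase and the conductor-like model of acetonitrile the shifts in reaction energy are +0.2 kcal/mol for the 3,5-difluorophenyl member, +0.3 kcal/mol for the trifluoromethyl member; the difference reads +6.7 kcal/mol in the gas phase and +6.8 kcal/mol in the conductor-like model of acetonitrile and so changes by 0.1 kcal/mol.

For this class the count runs over 170 pairs, which draw on 138 reactions: the median sizes are 0.4 kcal/mol for the shift of a reaction energy and 0.5 kcal/mol for the change of a difference; in eight pairs out of ten the change stays at 1.0 kcal/mol or less; a lower member can be named in the gas phase in 136 pairs: in the conductor-like model of acetonitrile the same member is lower in 129, the other in none, and the call is too close in 7; this pair was itself counted.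

For a pair of the class that was not counted, the difference in the gas phase is kept as the estimate in the conductor-like model of acetonitrile, with 1.0 kcal/mol either way covering eight cases out of ten; in 129 of the 136 ranked pairs the lower member stays the same; for a single reaction energy the median shift, 0.4 kcal/mol, is not above the 0.5 kcal/mol by which a difference changes; the counts compare one setting with the other and give no verdict on the continuum model.

Held against that rule, this pair's difference changes by 0.1 kcal/mol, within the rule's 1.0 kcal/mol; in the gas phase as in the conductor-like model of acetonitrile, the lower reaction energy belongs to the 3,5-difluorophenyl member.

How often such an estimate holds was counted on some computed cases of the class; for further cases it may hold less often.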